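One bond has to be made and one has to be broken in `CCC/[CH:2]=[CH:4]/[CH2:1][N+:7](C)(C)[O-:5]>>CCC[C@H:2]([CH:4]=[CH2:1])[O:5][N:7](C)C`: C2-O5 forms and C1-N7 breaks. Read the left side first. N7 carries two methyl groups, O5 and the methylene carbon C1; it has a positive formal charge, and O5 has the negative one. C1 is joined to C4, and C4 is joined by the drawn double bond to C2, which bears the propyl chain. Now the right side. O5 stands between N7 and C2, N7 has kept its two methyl groups and has lost C1, and neither O5 nor N7 has a formal charge. C2 now has four different groups on it: a hydrogen, the propyl chain, O5 and the carbon C4, and it is a stereocentre as drawn. The double bond has moved along the chain: C4-C1 rises to a double bond and C2-C4 drops to a single bond. The step drawn here, read from left to right, is a [2,3]-Meisenheimer rearrangement of an allylic amine oxide.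

A synthetic chemist planning around this step wants three things from the calculation: the order in which C2-O5 and C1-N7 change, the place of the transition state and the height of the barrier. For the numbers below, the level is B3LYP-D3(BJ)/def2-SVP in the gas phase, the energies are given in electronic energy and a barrier is counted from the minimum at the reactant end of the path, unless something else is named. By bond order is meant the Wiberg bond order in the IAO basis, by charge the IAO charge.

C2-O5 and C1-N7 are the bonds to watch from the reactant end. In the calculation, 2% of the way along the stretch of the path in which the bonds change, the electronic energy at B3LYP-D3(BJ)/def2-SVP in the gas phase lies 3.2 kcal/mol above the minimum at the reactant end of the path; C2-O5 measures 2.67 Å (bond order 0.05), C1-N7 measures 1.61 Å (0.80).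

Do these bonds change together or one after the other? Along the path C1-N7 changes before C2-O5. For the two bonds in turn, C1-N7 is half changed at 47% of the stretch of the path in which the bonds change, and C2-O5 is half changed at 69% of that stretch.

Where does the transition state lie on this path? 54% of that stretch lies before the transition state. Judged by how far the bond changes have come at the transition state, 44% on average (under 40% early, over 60% late), the transition state is central; the per cent of the stretch says where it lies on the way, which is another measure. Which of C2-O5 and C1-N7 has come further at that saddle point? C1-N7 is further along than C2-O5 at the transition state.

How high is the barrier? The calculation gives a 9.3 kcal/mol barrier in electronic energy above the minimum at the reactant end of the path at B3LYP-D3(BJ)/def2-SVP in the gas phase. Right beside it stands a 19.4 kcal/mol barrier in electronic energy above the minimum at the reactant end of the path at ωB97M-V/def2-TZVP//B3LYP-D3(BJ)/def2-SVP in the gas phase.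

Back now to C2-O5 and C1-N7 on the computed path. 50% of the way along the stretch of the path in which the bonds change, the electronic energy at B3LYP-D3(BJ)/def2-SVP in the gas phase lies 9.2 kcal/mol above the minimum at the reactant end of the path; C2-O5 measures 2.23 Å (bond order 0.25), C1-N7 measures 2.07 Å (0.40). The point at 50% of that stretch is not the path's end: its energy stands 24.4 kcal/mol above the minimum at the product end of the path. The step has a reaction energy of -15.2 kcal/mol in electronic energy between the minima at the two ends of the path at B3LYP-D3(BJ)/def2-SVP in the gas phase.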